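Student: Take the step `CCC[C:4]1=[CH:7][CH:5]=[CH:1][C@@H:6]1[B:9](C)C>>CCC[C:4]1=[CH:6][C@@H:1]([B:9](C)C)[CH:5]=[CH:7]1`. What does the boron do here, and how high is the barrier?

Tutor: Let us begin with a forecast made from the structures alone. Looking at these two structures, the forecaster reasoned that the empty orbital on boron would make the migration facile. It reasoned that this vacant orbital would overlap with the pi system of the ring as the bond from boron to C6 lengthened. The forecaster pictured a transition state with boron bridging C6 and C1 roughly symmetrically. The forecaster assumed that two methyl groups on boron, with no donor atom, would keep that orbital empty. From this the forecaster inferred a figure for the barrier.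

Next the forecaster turned to the propyl group. The forecaster reasoned that this group would stay on an alkene carbon on both sides, so the two sides should lie close in energy. The transition state was expected to be central, with the breaking and forming bonds to boron nearly equal in length. The forecaster guessed that each partial bond would be stretched beyond a normal single bond between boron and carbon, with the forming one marginally the longer.

Now let us see what the calculation does with all of this. As drawn, from left to right, this step is a [1,5]-sigmatropic shift of a boryl group around a cyclopentadiene ring. In the drawing, B9 stands on the saturated ring carbon C6, and C4 carries the propyl group. Across the step B9-C1 forms and B9-C6 breaks, C7-C4 and C1-C5 each drop to a single bond, and C6-C4 and C5-C7 each rise to a double bond.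

Start with the geometry of the saddle point, which has a single imaginary frequency of 241i cm-1. Take the bond that breaks. The reactant has B9-C6 at 1.61 Å at the reactant end of the path. The optimised structure then has B9-C6 at 1.76 Å at the transition state; the forecast of 1.90 Å for B9-C6 came out 0.14 Å too long, which counts as a hit.

Now take the bond that forms. The computed saddle point has B9-C1 at 1.79 Å; the forecast of 1.93 Å for B9-C1 came out 0.14 Å too long, which counts as a hit. The product has B9-C1 at 1.61 Å at the product end of the path. Setting the two boron bonds side by side, B9-C1 at the transition state, 1.79 Å, and B9-C6, 1.76 Å, are about the same.

How far have the bonds come at that point? By bond order is meant the Wiberg bond order in the IAO basis, by charge the IAO charge, at B3LYP-D3(BJ)/def2-SVP. The two boron bonds carry a B9-C1 bond order of 0.53 at the transition state and a B9-C6 bond order of 0.55. One pair of ring bonds shows a C6-C4 bond order of 1.26 and a C5-C7 bond order of 1.45. The other pair shows a C1-C5 bond order of 1.29 and a C7-C4 bond order of 1.41.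

In terms of progress, B9-C1 has made 53% of its change in bond order, and B9-C6 has made 43% of its change in bond order. On average the two forming and breaking bonds stand at 48% of their change in bond order, and the step runs with a synchronicity of 0.90 at the transition state. As for its place on the path, the blind forecast that the transition state would be central holds: the saddle point is central.

That leaves the energies, which answer the second half of your question. The level is ωB97X-D/def2-TZVP//B3LYP-D3(BJ)/def2-SVP in the gas phase and the energies are given in enthalpy, unless something else is named; a barrier is counted from the reactant at its lowest located minimum. Between the two sides the calculation places a 0.1 kcal/mol reaction energy in enthalpy between the separate, relaxed molecules of the two sides at ωB97X-D/def2-TZVP//B3LYP-D3(BJ)/def2-SVP in the gas phase. For the climb itself, with the saddle point and the minima on both sides kept as optimised at B3LYP-D3(BJ)/def2-SVP, the barrier in enthalpy above the reactant at its lowest located minimum in the gas phase comes to 3.0 kcal/mol at B3LYP-D3(BJ)/def2-SVP, 4.0 kcal/mol at B3LYP-D3(BJ)/def2-TZVP, 1.6 kcal/mol at M06-2X/def2-TZVP, 0.9 kcal/mol at PBE0-D3(BJ)/def2-TZVP and 3.2 kcal/mol at ωB97X-D/def2-TZVP. The blind forecast of 10.0 kcal/mol for the barrier in enthalpy above the reactant at its lowest located minimum at ωB97X-D/def2-TZVP//B3LYP-D3(BJ)/def2-SVP in the gas phase came out 6.8 kcal/mol too high.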